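Notes to self on the cyano shift in `C/[C:9](=[C:3](/N)[C:8](=[O:2])[C:5]#N)[NH2:6]`, which goes to `C[C:9]([C:5]#N)([C:3](N)=[C:8]=[O:2])[NH2:6]`.

What sits where, read off the drawing. C5 is the carbon of a cyano group and is bonded to the carbonyl carbon C8, which carries O2. C8 is bonded to C3, and C3 carries an amino group. C3 is double-bonded to C9, and C9 carries a methyl group and the amino group N6. In the product the cyano group stands on C9, which now has four single bonds, while C3, C8 and O2 make up a cumulated ketene unit.

The bookkeeping, then. C9-C5 forms. C8-C5 breaks. C8-C3 rises to a double bond, and C3-C9 drops to a single bond. The reacting atoms C5, C8, C3 and C9 make a ring of four atoms at the transition state.

Now the expectations from the structures alone. The forecaster pictured the cyano group sliding across the three-carbon bridge in a single continuous passage, and it expected no plateau and no hidden intermediate. The forecaster reasoned that the product gives up the conjugation of the starting enamine and has to build a ketene, so the transition state should look like the product. On the sequence, the forecaster thought that the acyl carbon would release the cyano group easily once the enamine nitrogen pushes toward C8, while C9 would have to rehybridise and pyramidalise to take up the new bond. The barrier was expected to combine the cost of lost conjugation, the ketene and the quaternary centre, with the nitrogen lone pair and the leaving ability of the cyano group expected to help.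

Conventions, so that I do not mix things up when rereading: what follows is electronic energy at B3LYP-D3(BJ)/def2-SVP in the gas phase wherever nothing else is named, with each barrier counted from the minimum at the reactant end of the path. Also, bond orders are Wiberg bond orders in the IAO basis.

Walking the path from the reactant end, the thing to watch is where C5 stands between its two carbon partners. In the calculation, at 23% of the stretch of the path in which the bonds change the electronic energy at B3LYP-D3(BJ)/def2-SVP in the gas phase is 46.4 kcal/mol above the minimum at the reactant end of the path, with C9-C5 at 2.24 Å (bond order 0.11), C8-C5 at 1.68 Å (0.78).

Next question: where is the top, and how high is it? The calculation places it like this: the transition state comes at 53% of the stretch of the path in which the bonds change. The climb to that point comes out as a barrier of 56.9 kcal/mol in electronic energy above the minimum at the reactant end of the path at B3LYP-D3(BJ)/def2-SVP in the gas phase. A single-point check on the same geometry gives a barrier of 55.9 kcal/mol in electronic energy above the minimum at the reactant end of the path at ωB97M-V/def2-TZVP//B3LYP-D3(BJ)/def2-SVP in the gas phase. On the height: the blind forecast of 33.0 kcal/mol for the barrier in electronic energy above the minimum at the reactant end of the path at B3LYP-D3(BJ)/def2-SVP in the gas phase came out 23.9 kcal/mol too low. On the position of the top: the blind forecast that the transition state would be late does not hold: judged by how far the bond changes have come, the transition state is central.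

How do the two bonds to C5 compare at the top? According to the calculation, at the transition state, C8-C5 is further along than C9-C5. On the sequence over the whole path: the blind forecast that C8-C5 would change before C9-C5 along the path has the numbers leaning in its favour: they put C8-C5 ahead, though not by enough on every measure for a firm call.

Then the product end, where the point of interest is again C5 and its two partners. The calculation has it that at 98% of the stretch of the path in which the bonds change the electronic energy at B3LYP-D3(BJ)/def2-SVP in the gas phase is 35.8 kcal/mol above the minimum at the reactant end of the path, with C9-C5 at 1.57 Å (bond order 0.91), C8-C5 at 2.38 Å (0.04).

On the form of the whole passage: the blind forecast that the path would run in one stage holds: the path runs in one stage.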